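Notes to self on one step, so I can rerun the reasoning later. First thought on seeing `C1C[N+:2]([O-:6])=[CH:9]C1.C/[CH:8]=[CH:5]/C(F)(F)F>>C[C@@H:8]1[C@H:9]2CCC[N:2]2[O:6][C@H:5]1C(F)(F)F`: the forecaster reasoned that the trifluoromethyl group would pull electron density out of the alkene.

The step drawn here, read from left to right, is a 1,3-dipolar cycloaddition of a nitrone to an alkene.

Partner A is `[O-:6][N+:2]1=[CH:9]CCC1`, which bears N2, O6 and C9, and partner B is `C/[CH:8]=[CH:5]/C(F)(F)F`, which bears C5 and C8.

Reading the drawing: N2 carries O6 and is drawn double to C9, and both N2 and C9 sit in a five-membered ring. C8 bears the methyl group and C5 bears the trifluoromethyl group. Two bonds form, C9-C8 and O6-C5. C9-N2 drops to a single bond, and so does C8-C5. A new five-membered ring closes through C8, C9, N2, O6 and C5, and it shares C9-N2 with the old ring.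

Back to the forecaster's line of thought. It reasoned that the pull of the group would be felt most at C8. The more natural pairing would then put the oxygen on C8. The forecaster judged the drawn pairing to be somewhat disfavoured electronically. It concluded that the barrier would also carry the cost of bringing two molecules together. The forecaster reasoned that the electronic match would favour C9-C8 in this regiochemistry, so that bond should be somewhat more advanced than O6-C5. The forecaster thought the difference would stay small because the trifluoromethyl group would act only inductively and the nitrone would be a fairly balanced dipole. It concluded that the transition state would be central.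

Now the calculation. The saddle point studied is exo, its reacting atoms forming a ring of five. Endo and exo go by the alkene's methyl group here, and not by its trifluoromethyl group. The optimised structure has a single imaginary frequency of 394i cm-1. Along the path the bonds change in one stage.

Taking the forming bonds one at a time, the geometry has C9-C8 measuring 2.09 Å at the transition state; the forecast of 2.20 Å for C9-C8 is 0.11 Å longer than the calculated value and counts as a hit. The carbon-oxygen partner of that bond comes next, with O6-C5 measuring 2.09 Å. The forecast of 2.28 Å for O6-C5 is 0.19 Å longer than the calculated value. In the finished ring I note C9-C8 measuring 1.55 Å at the product end of the path and O6-C5 measuring 1.42 Å.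

How far have the bonds come? Charges are IAO charges and bond orders are Wiberg bond orders in the IAO basis, at B3LYP-D3(BJ)/def2-SVP. The saddle point carries a C9-C8 bond order of 0.45 at the transition state and an O6-C5 bond order of 0.36. Around the same ring of atoms stand a C9-N2 bond order of 1.30, a C8-C5 bond order of 1.44 and an O6-N2 bond order of 1.25. In terms of progress, C9-C8 stands at 46% of its change in bond order, and O6-C5 stands at 37% of its change in bond order. On average the two forming bonds stand at 42% of their change in bond order. The blind forecast that the transition state would be central holds: the transition state is central.

Charges and orbitals, for the file in my head: at the oxygen I note O6 with a charge of -0.52 e at the reactant end of the path and O6 with a charge of -0.39 e at the transition state. Partner A has given up 0.07 e of charge at the transition state, and partner B has taken up 0.07 e of charge at the transition state.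

Now the energies. Unless something else is named, an energy here is a free energy (low modes after Grimme, 1 atm) at ωB97M-V/def2-TZVP on geometries from B3LYP-D3(BJ)/def2-SVP in the gas phase and a barrier is counted from the separated molecules. On the orbitals, the gap from the HOMO of partner A to the LUMO of partner B at B3LYP-D3(BJ)/def2-SVP, 5.2 eV, is smaller than the gap from the HOMO of partner B to the LUMO of partner A at B3LYP-D3(BJ)/def2-SVP, 7.4 eV. On the cost of bending the partners into shape, the electronic distortion energy of partner A at B3LYP-D3(BJ)/def2-SVP in the gas phase, 16.0 kcal/mol, is larger than that of partner B, 13.8 kcal/mol. Against that stands an electronic interaction energy of -23.2 kcal/mol between the two distorted partners at the transition state at B3LYP-D3(BJ)/def2-SVP in the gas phase. The same saddle point carries a 6.5 kcal/mol barrier at B3LYP-D3(BJ)/def2-SVP in the gas phase, in electronic energy, above the separated molecules. For the continuum media, the barrier, counted from the separated molecules, rises by 2.5 kcal/mol on the way from the gas phase into the SMD (solvation model based on density) continuum model of toluene, at B3LYP-D3(BJ)/def2-SVP, in electronic energy. The overall step has a reaction energy of -14.1 kcal/mol at ωB97M-V/def2-TZVP//B3LYP-D3(BJ)/def2-SVP in the gas phase, in free energy (low modes after Grimme, 1 atm), between the separate, relaxed molecules of the two sides.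

Last question: how high is the free-energy climb? With the saddle point and the minima on both sides kept as optimised at B3LYP-D3(BJ)/def2-SVP, the barrier in free energy (low modes after Grimme, 1 atm) above the separated molecules in the gas phase comes to 22.3 kcal/mol at B3LYP-D3(BJ)/def2-SVP, 26.7 kcal/mol at M06-2X/6-311+G(d,p), 29.7 kcal/mol at M06-2X/def2-TZVP, 21.0 kcal/mol at PBE0-D3(BJ)/def2-SVP and 28.5 kcal/mol at ωB97M-V/def2-TZVP. The blind forecast of 25.0 kcal/mol for the barrier in free energy (low modes after Grimme, 1 atm) above the separated molecules at ωB97M-V/def2-TZVP//B3LYP-D3(BJ)/def2-SVP in the gas phase lies 3.5 kcal/mol under the calculated value.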